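`[H]/N=C\[N+:2](C)([O-:4])[CH:1](C)C`

C1-O4 has to be made and C1-N2 has to be broken in `[H]/N=C\[N+:2](C)([O-:4])[CH:1](C)C>>[H]/N=C\[N:2](C)[O:4][CH:1](C)C`.

The bonds that change in this step: a carbon-oxygen bond forms and a carbon-nitrogen bond breaks; the members of its class, steps that start from one molecule, drawn from a public data set and recomputed here, share this pattern. For the class it counts which bonds change and which of them share an atom, nothing else in the molecule; no member has more than 10 non-hydrogen atoms.

What is the starting molecule? It is neutral overall and carries two formal charges on neighbouring atoms: N2 is positive, and O4, joined to it by a single bond, is negative. N2 holds four substituents: O4, a methyl group, C1 and the carbon of an iminomethyl group, whose nitrogen bears a hydrogen.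

What sits at the carbon that has to change partners? C1 is the central carbon of an isopropyl group: it bears two methyl groups and one hydrogen, and its fourth bond goes to N2.

Which atom do the two changing bonds share? C1 stands in both, so the isopropyl group passes from N2 to O4, its neighbour. The step needs no partner and turns one molecule into an isomer.

What is new in the product? C1-O4 is the new bond, and O4 now bears C1 and carries no formal charge. N2 has lost C1, holds three substituents and is neutral as well.

Counted from the minimum at the reactant end of the path: electronic energies, gas phase, geometries from B3LYP-D3(BJ)/def2-SVP throughout.

This step's barrier is 54.3 kcal/mol at M06-2X/def2-TZVP and 51.6 kcal/mol at ωB97M-V/def2-TZVP: it moves by -2.7 kcal/mol. The class's own record, 145 steps computed alike: a median move of -2.1 kcal/mol, eight of ten from -3.2 kcal/mol to +0.1 kcal/mol: this step lies inside that span. The class moves by -2.1 kcal/mol in the median, by less than its allowance; on a single step the median may help or not; for a next step computed alike expect the barrier at ωB97M-V/def2-TZVP within 2.2 kcal/mol of its barrier at M06-2X/def2-TZVP plus the class's median: it held in eight of ten or more of these steps. On this step itself the barrier at M06-2X/def2-TZVP lies 2.7 kcal/mol from the one at ωB97M-V/def2-TZVP; the median added brings it to 52.2 kcal/mol, 0.6 kcal/mol away: within the allowance. This step belongs to the 145 steps counted.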